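`Cl[C:9]1=[CH:4]C[CH:6]=[CH:2]1.O=C[C:8](Cl)=[CH2:1]`

The question is what one group on C9 of the diene does to its cycloaddition with `[CH2:1]=[C:8](Cl)C=O`, both in the barrier and at the transition state.

The single change is that group: `Cl[C:9]1=[CH:4]C[CH:6]=[CH:2]1` carries chlorine on C9, and `CC1=CCC=C1` carries a methyl group in the same place. The partner in both reactions is the alkene with its chlorine and its aldehyde group on C8 and its methylene end C1.

In the diene, C9 is bonded to C4 and C2. Two bonds form: C4-C8 and C6-C1. C9 is an end of neither. It does stand among the six reacting atoms, directly next to C4. C4-C9 drops to a single bond, C9-C2 rises to a double bond, and C2-C6 and C8-C1 each drop to a single bond. The group therefore stands on an atom that forms no new bond to the alkene, beside an atom that does.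

Two things are open. How high is the barrier for each member? And does the group on C9 leave its mark on C4-C8, the new bond at its side, or on C6-C1, at the other end of the diene?

Throughout, barriers are counted from the separated molecules; unless something else is named they are given in electronic energy, in the gas phase, at ωB97M-V/def2-TZVP//B3LYP-D3(BJ)/def2-SVP. In the calculation, from the methyl member to the chloro member the barrier in electronic energy above the separated molecules at ωB97M-V/def2-TZVP//B3LYP-D3(BJ)/def2-SVP in the gas phase goes up by 2.3 kcal/mol, from 10.2 kcal/mol to 12.5 kcal/mol.

Next come the transition states. That of each member is endo, with the aldehyde's carbonyl group s-cis to the C8-C1 double bond, and in each the reacting atoms form a ring of six atoms. For what the bonds do there, the bond orders are of Wiberg's kind, in the IAO basis and the charges are IAO charges, at B3LYP-D3(BJ)/def2-SVP.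

The bond to look at now is C4-C8, with C4 beside the changed carbon, and then C6-C1. Which of the two has come further in each member? In the optimised structures, C6-C1 is further along than C4-C8 at the transition state of the chloro member, and C6-C1 is further along than C4-C8 at the transition state of the methyl member.

How evenly do the two new bonds grow in each member? For this pair of bonds, the synchronicity at the transition state of the methyl member, 0.43, is smaller than that at the transition state of the chloro member, 0.52.

How far has each reacting ring moved along the path from the separated molecules to the product? The transition state is early in both members.

What of the mean progress of the two forming bonds, and of the charges on C4, C6, C8 and C1, the four carbons at their ends? The two members are about the same in the mean share of their change in bond order that the two forming bonds have made, the charge on C4, the charge on C6, the charge on C8 and the charge on C1, all at the transition state.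

The path ends at the bridged products, `O=C[C@@:8]1(Cl)[CH2:1][C@H:6]2[CH:2]=[C:9](Cl)[C@@H:4]1C2` for the chloro member and `C[C:9]1=[CH:2][C@@H:6]2C[C@H:4]1[C@:8](Cl)(C=O)[CH2:1]2` for the methyl member, each with C9-C2 as its ring double bond. How much energy does each step set free? As computed, the reaction energy in electronic energy between the separate, relaxed molecules of the two sides at ωB97M-V/def2-TZVP//B3LYP-D3(BJ)/def2-SVP in the gas phase for the methyl member, -32.5 kcal/mol, and that for the chloro member, -31.6 kcal/mol, are about the same.

Beside the first pair of barriers stands a second: in the calculation, the barrier in electronic energy above the separated molecules at B3LYP-D3(BJ)/def2-SVP in the gas phase for the chloro member, 5.2 kcal/mol, is higher than that for the methyl member, 2.4 kcal/mol.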